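`Fc1c[c:8]([c:9](-[c:6]2[c:2](cnc([n:4]2)Nc2cccc(c2)CS(C)(=O)=O)C(F)([F:1])F)[cH:7]c1)[O:5]C`

We start at the bond C9-C6, the single link between the aryl ring and the pyrimidine ring of this molecule: `Fc1c[c:8]([c:9](-[c:6]2[c:2](cnc([n:4]2)Nc2cccc(c2)CS(C)(=O)=O)C(F)([F:1])F)[cH:7]c1)[O:5]C`. No bond forms or breaks: this is a rotation about the bond between two aromatic rings, through the flat form. We mark each atom beside the pivot on the board. Next to the axis, C7 bears a hydrogen, C8 bears a methoxy group, N4 is bare and C2 bears a trifluoromethyl group. Behind geometries and energies stands the neural network potential OrbMol v2. We then trace the path of those neighbours as the rings swing through. Going through the plane brings C8 past N4 and C7 past C2.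

The forecaster took this passage as the gentler route through the plane, with methoxy and trifluoromethyl on opposite sides and never meeting head-on. Even so, the forecaster saw a cost on each flank: H7 was driven into the fluorines, including F1, while O5 was pushed against N4 and their lone pairs repelled. Rotation of the trifluoromethyl group, with a pair of fluorines straddling the ring plane, was thought to give only partial relief, and the methoxy methyl was expected to stay in the ring plane, pointing away from the pivot. Widening exocyclic angles and a little puckering seemed likely to ease some of the strain, and conjugation across the rings to return a little energy. That reasoning led to a moderate barrier, clearly above that of an unsubstituted biaryl and about that of a singly ortho-blocked system plus a penalty for the repulsion between O5 and N4. At the start, the forecaster pictured strongly twisted rings, held short of perpendicular by the open nitrogen flank, which left room for some conjugation.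

Now we turn to the calculation and follow the pivot through the step. How far do the ring planes swing? The angle between the two ring planes moves from about 70° through 2° in the transition structure to about 75°. The guess of 58° for the twist at the start was about 12° too narrow. How tight does the oxygen flank get? At the transition state, where C8 meets N4, O5···N4 is down to 2.53 Å. And on the fluorine flank? Where C7 passes C2, H7···F1 closes to 2.08 Å in the transition state. At the saddle point the torsion C8-C9-C6-C2 comes to 176°. The angle C8-C9-C6 reads 123° in the transition state, against 119° in the form it leaves and 119° in the form it reaches. What does the pivot bond itself do? At the saddle point C9-C6 reads 1.50 Å; it is 1.49 Å in the form it leaves and 1.49 Å in the form it reaches. The potential imitates ωB97M-V in def2-TZVPD. What does the passage cost?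

Gas-phase electronic energy is meant, measured from the starting minimum, where nothing else is named. On the board we write a climb of 11.9 kcal/mol in electronic energy to the saddle point, beside it a barrier of 13.5 kcal/mol in free energy at 298 K, low modes treated after Grimme. The path was followed from a single initial conformer. The guess for the barrier in electronic energy, 8.0 kcal/mol, ended up 3.9 kcal/mol too low. Last, we set the two minima side by side. The end minus the start comes to 0.0 kcal/mol in electronic energy, and the two count as level. The free energy of the step at 298 K comes to -0.2 kcal/mol. Only this passage was computed, not the one that brings C8 past C2.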